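Student: In `C[C:8](C)=[CH:4][CH2:2][O:5][S@@:9](=O)c1ccccc1Cl>>C[C:8](C)([CH:4]=[CH2:2])[S:9](=O)(c1ccccc1Cl)=[O:5]`, which bonds have to be made and broken, and how high is the barrier of this step?

Tutor: C8-S9 has to be made, and C2-O5 has to be broken. As drawn, from left to right, this step is a [2,3] rearrangement of an allyl sulfinate to an allyl sulfone. Take the reactant from its alkene end. C8 carries two methyl groups and is doubly bonded to C4, a carbon with one hydrogen. C4 is joined to C2, a methylene group, and C2 holds O5. O5 is singly bonded to S9. S9 carries a second oxygen by a double bond, along with a benzene ring that has a chlorine on the carbon next to the one bonded to S9, and it is drawn with a defined configuration. The reacting atoms lie in one open chain, C8, C4, C2, O5, S9, and the two ends of that chain, C8 and S9, are the atoms that become bonded. C8-C4 drops to a single bond. C4-C2 rises to a double bond. O5-S9 rises to a double bond. The product `[CH2:2]=[CH:4][C:8](C)(C)[S:9](=O)(=[O:5])c1ccccc1Cl` has a new carbon-sulfur bond: C8 now bears S9, two methyl groups and a vinyl group that ends in the methylene C2, and S9 now bears C8, the benzene ring and two doubly bonded oxygens, one of them O5. Both barriers are electronic energies in the gas phase, counted from the reactant at its lowest located minimum, on geometries from B3LYP-D3(BJ)/def2-SVP. At B3LYP-D3(BJ)/def2-SVP this step's barrier is 30.4 kcal/mol, at ωB97M-V/def2-TZVP 32.8 kcal/mol: a move by +2.4 kcal/mol. Of its class 98 steps are computed alike: for them that move has a median of +0.7 kcal/mol, and eight of ten lie between -0.7 kcal/mol and +1.6 kcal/mol: this step lies over the upper end of that span. The median move of the class, +0.7 kcal/mol, falls short of the allowance in size, so the allowance weighs more; for a next step computed alike expect the barrier at ωB97M-V/def2-TZVP within 1.4 kcal/mol of its barrier at B3LYP-D3(BJ)/def2-SVP plus the class's median: no fewer than eight of ten counted steps lay within the allowance. With no median added, this step's two barriers, 30.4 kcal/mol and 32.8 kcal/mol, are 2.4 kcal/mol apart; the class's median added gives a sum of 31.1 kcal/mol, 1.7 kcal/mol away: outside the allowance. This step does not belong to the 98 steps counted.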